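Given `COC(=O)CC[N+:1]([B-:2](F)(F)[CH2:6][CH:4]=[CH2:3])=[CH2:5]>>COC(=O)CC[N:1]([B:2](F)F)[CH2:5][CH2:3][CH:4]=[CH2:6]`, what has to happen at the labelled atoms for C3-C5 to be made and C6-B2 to be broken?

As drawn, from left to right, this step is a transfer of the allyl group from boron to the imine carbon within the adduct of an allylborane with an imine, over a ring of six, giving an aminoborane.

The reactant carries two formal charges, positive on N1 and negative on B2, and these two atoms are joined by a single bond. B2 bears two fluorines and the allyl group, attached through its methylene carbon C6. C6 is bonded to the methine carbon C4, and C4 is double-bonded to the terminal methylene carbon C3. N1 bears a two-carbon chain ending in a methyl ester group, and it is double-bonded to the methylene carbon C5, the imine carbon. The new bond C3-C5 joins the imine carbon to the end of the allyl group that does not bear boron. C6-B2 breaks. N1-C5 drops to a single bond. C3-C4 drops to a single bond, and C4-C6 rises to a double bond. In the product, `[CH2:6]=[CH:4][CH2:3][CH2:5][N:1](CCC(=O)OC)[B:2](F)F`, C3 and C5 are the two methylene carbons of a new link between N1 and C4, and C6 is a terminal methylene carbon. B2 bears two fluorines and N1, and neither B2 nor N1 carries a formal charge.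

Both barriers start from the reactant at its lowest located minimum; B3LYP-D3(BJ)/def2-SVP is the level of geometries, harmonic frequencies and energies alike; the gas is ideal, 1 atm, 298.15 K; in this class one molecule passes through the saddle point. The transition state computed for this step is a boat. A free energy of activation holds more than the electronic barrier: the changes in zero-point energy and thermal enthalpy, and the entropy change times minus the temperature. This step has an electronic barrier of 11.8 kcal/mol; in free energy it stands at 13.3 kcal/mol: a correction of +1.5 kcal/mol. 192 of this class's steps give a median correction of +1.6 kcal/mol; their middle four fifths span +1.0 kcal/mol to +2.4 kcal/mol; the step told here lies inside that range. Adding 1.6 kcal/mol to the electronic barrier of each of these steps gave the one in free energy to within 0.8 kcal/mol in at least four cases in five: the margin to keep. Checked on this step itself: 13.4 kcal/mol from the rule, 13.3 kcal/mol from the calculation, a distance of 0.1 kcal/mol, inside the margin.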